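The bonds to make and break can be read off `[CH:5]#[N+:3][S-:7].C[N:1]=[CH2:6]>>C[N:1]1[CH:5]=[N:3][S:7][CH2:6]1`: C5-N1 and S7-C6 have to be made, C5-N3 has to go from a triple to a double bond, and N1-C6 drops to a single bond. As drawn, from left to right, this step is a 1,3-dipolar cycloaddition of a nitrile sulfide to an imine. On the left stands the nitrile sulfide `[CH:5]#[N+:3][S-:7]`, a chain of C5, N3 and S7: C5 carries one hydrogen, N3 bears a formal plus charge, and S7 at the other end bears a formal minus charge. Its partner is the imine `[CH2:6]=[N:1]C`, with a methyl group on N1 and two hydrogens on C6, the methylene end. The product `C[N:1]1[CH:5]=[N:3][S:7][CH2:6]1` is a neutral five-membered ring closed through N1, C5, N3, S7 and C6. By reaction energy is meant the difference between the separate, relaxed molecules of the two sides; electronic energies in the gas phase are used throughout; one set of geometries, optimised at B3LYP-D3(BJ)/def2-SVP, serves both levels. From M06-2X/def2-TZVP to ωB97M-V/def2-TZVP this step's reaction energy goes from -47.9 kcal/mol to -51.5 kcal/mol: the reaction energy shifts by -3.6 kcal/mol. Among the 69 steps counted for this class, the same change of level shifts the reaction energy by -4.5 kcal/mol in the median, by -5.3 kcal/mol to -3.7 kcal/mol in eight of ten; among those counted, this step lies over that span. With a further step of this class in hand, take 4.5 kcal/mol off the value at M06-2X/def2-TZVP, and the result estimates that step's reaction energy at ωB97M-V/def2-TZVP; 0.8 kcal/mol is the margin (how far that span reaches from its median); what the margin covers is the shift's spread among the counted steps, not the error of either level. Applied to this step, the rule turns -47.9 kcal/mol into -52.4 kcal/mol (less 4.5 kcal/mol), against -51.5 kcal/mol at ωB97M-V/def2-TZVP, 0.9 kcal/mol away, outside the margin.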